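On seeing the two reactants, the forecaster thought at once of a four-membered ring closing between a carbon-carbon double bond and a nitrile, and it reasoned that such a closure has no favourable orbital match. You have the structures before you: `C[C:3](C)=[CH:6]O` and `N[C:4]#[N:1]` on one side, `C[C:3]1(C)[C:4](N)=[N:1][CH:6]1O` on the other. C3 carries the two methyl groups, C6 carries the hydroxyl group, and C4 carries the amino group. Between reactants and product, C3-C4 forms and C6-N1 forms, and the product is a ring of four atoms.

What did the forecaster make of the two partners? The forecaster reasoned that the hydroxyl group donates into the double bond, so that C3 should be the nucleophilic carbon. The forecaster thought of C4 as the electrophilic site, and it reasoned that the amino group weakens that electrophilicity. From this it expected C3-C4 to be largely made at the energy maximum, with a length close to that of a finished bond. The forecaster pictured the nitrile strongly bent there, and it expected C6-N1 to be still long as N1 swings toward C6.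

How high did it set the barrier? The forecaster argued that the orbital mismatch, the weakened electrophile and the load of two methyl groups on C3 should each add to the cost. The forecaster judged that one bond almost complete, a distorted nitrile and a second bond partly formed should mean a late transition state.

The RGD1 data set gives the saddle point and the energies: electronic energies at B3LYP-D3/TZVP in the gas phase, each side as the set optimised it, each molecule on its own. Ours, on the set's geometries, are the bond orders (Wiberg, IAO basis) and the IAO charges, at B3LYP-D3(BJ)/def2-SVP. The set assigned the saddle point to this reaction with a trained classifier, and it reports no path followed from it at a DFT level.

Now look at the saddle point, where the reacting atoms form a ring of four atoms. For the carbon-carbon contact the optimised structure has a C3-C4 distance of 1.65 Å at the transition state. The forecast of 1.65 Å for C3-C4 was exactly right, which counts as a hit. And the other contact? There you find a C6-N1 distance of 2.33 Å. On that length, the forecast of 2.25 Å for C6-N1 was 0.08 Å too short, which counts as a hit.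

How far has each bond come? The bond orders tell you: C3-C4 has made 72% of its change in bond order, and C6-N1 has made 23% of its change in bond order. On average the two forming bonds stand at 48% of their change in bond order. As to where the saddle point lies, the blind forecast that the transition state would be late does not hold: the transition state is central.

What about the energies? The product side stands at a reaction energy of -10.3 kcal/mol. For the way back you read a reverse barrier above the product that comes to 62.9 kcal/mol. In the forward direction the calculation finds a barrier of 52.6 kcal/mol above the separate reactants. Set against this number, the blind forecast of 50.0 kcal/mol for the barrier was 2.6 kcal/mol too low.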